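`C=[C:4]=[C:6](C)N.C[N:9](N)[CH3:2]`

The ring of atoms in which the bonds change runs through C2, C4, C6 and N9, four atoms at the saddle point of the reaction `C=[C:4]=[C:6](C)N.C[N:9](N)[CH3:2]>>C=[C:4]([C@:6](C)(N)[N:9](C)N)[CH3:2]`. A carbon-carbon bond forms, a carbon-nitrogen bond forms, a carbon-nitrogen bond breaks and a carbon-carbon double bond becomes a single bond: this step and the other members of its class, steps that start from two molecules, taken from a public data set and computed anew, share this pattern of bonds. The sorting looks at the changing bonds and at which of them share an atom, at nothing beyond in the molecules; the members hold up to 10 non-hydrogen atoms. One molecule is an allene: a methylene end is doubly bonded to C4, C4 is doubly bonded to C6, and C6 carries a methyl group and an amino group. The other is a hydrazine with two methyl groups and an amino group on N9; the carbon of one of those methyl groups is C2. This methyl group exchanges its nitrogen for a carbon: C2-N9 breaks and C2-C4 forms. In the same step N9-C6 forms, and C6-C4 drops to a single bond. In the product C4 bears the methylene end, the methyl group C2 and C6. C6 has become a stereocentre, bearing its methyl group, its amino group, C4 and N9, while N9 bears one methyl group, an amino group and C6. B3LYP-D3(BJ)/def2-SVP, gas phase, for energies, geometries and harmonic frequencies alike; in this class two molecules meet at the saddle point, and both barriers count from the separated molecules. Vibrations keep half a quantum each even at absolute zero: the zero-point energy; its change on the way to the saddle point goes into the barrier. In electronic energy the barrier is 66.7 kcal/mol, with zero-point energy 67.1 kcal/mol: this step's correction comes to +0.4 kcal/mol. +1.1 kcal/mol is the median correction over 210 of the class's steps, and +0.3 kcal/mol to +1.9 kcal/mol holds four in five of them; the step told here lies inside that range. With 1.1 kcal/mol added, the electronic barrier met the barrier with zero-point energy within 0.8 kcal/mol in at least four of five counted steps; the same serves for a further step of the class. Applied here the rule yields 67.8 kcal/mol, the calculation 67.1 kcal/mol; that leaves 0.7 kcal/mol, which is inside the margin.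

How often such an estimate holds was counted on some computed cases of the class; for further cases it may hold less often.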